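Start with the groups on and next to the reacting atoms in `COC(=O)[C@H]1[C@H](C(F)(F)F)[C@@:3]2(C)[N:8]=[N:5][C@@H:6]1[N:2]=[N:4]2>>COC(=O)[C@H]1[C@H](C(F)(F)F)[C:3](C)=[N:8][N:5]=[CH:6]1.[N:2]#[N:4]`. As drawn, from left to right, this step is a retro-Diels-Alder loss of dinitrogen from the bicyclic adduct of an azine and an alkene. What do you see at the two bridgeheads? C3 carries a methyl group and C6 carries a hydrogen. Next door to C3 stands the ring carbon with the trifluoromethyl group, and next door to C6 stands the ring carbon with the ester group; these two carbons are bonded to each other, and each carries a hydrogen of its own. How are the bridgeheads linked? By three bridges of two atoms each: that pair of carbons, the doubly bonded pair N5 and N8, and the doubly bonded pair N2 and N4. N8 and N4 sit on C3, while N5 and N2 sit on C6. Which bonds must break? C3-N4 breaks and N2-C6 breaks, and the bridge of N2 and N4 leaves as dinitrogen, with a triple bond between its two atoms. What is new in the other product, `COC(=O)[C@@H]1[CH:6]=[N:5][N:8]=[C:3](C)[C@H]1C(F)(F)F`? In its six-membered ring, C3-N8 rises to a double bond, C6-N5 rises to a double bond, and N5-N8 drops to a single bond. C3, with its methyl group, and C6, with its hydrogen, are now each the carbon of a carbon-nitrogen double bond. On geometries from B3LYP-D3(BJ)/def2-SVP throughout: electronic energies in the gas phase, with barriers from the reactant at its lowest located minimum. This step's barrier reads 9.3 kcal/mol at B3LYP-D3(BJ)/def2-SVP and 8.1 kcal/mol at B3LYP-D3(BJ)/def2-TZVP, a move by -1.2 kcal/mol. That move has a median of -1.3 kcal/mol in its class (376 steps computed alike) and runs from -1.5 kcal/mol to -1.1 kcal/mol in eight of ten: this step lies inside that span. The barrier at B3LYP-D3(BJ)/def2-TZVP of a next step computed alike is estimated by its barrier at B3LYP-D3(BJ)/def2-SVP with the class's median added, give or take 0.2 kcal/mol: eight of ten or more of the counted steps lay inside. With nothing added this step's barriers at B3LYP-D3(BJ)/def2-SVP and at B3LYP-D3(BJ)/def2-TZVP lie 1.2 kcal/mol apart; the sum with the median, 8.0 kcal/mol, is 0.1 kcal/mol off, within the allowance. The 376 steps counted include this step.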